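`C/[N+:3]([CH2-:7])=[CH:1]\C#N.Br[C:9]#[CH:6]`

Which bonds have to be made between C1, C6, C7 and C9, and which have to be broken? You read that off the reaction as drawn: `C/[N+:3]([CH2-:7])=[CH:1]\C#N.Br[C:9]#[CH:6]>>C[N:3]1[CH2:7][C:9](Br)=[CH:6][C@@H:1]1C#N`. As drawn, from left to right, this step is a 1,3-dipolar cycloaddition of an azomethine ylide to an alkyne.

Take the left side of the arrow. The ylide is `C/[N+:3]([CH2-:7])=[CH:1]\C#N`, and its working part is the chain of three atoms C7, N3 and C1. What does each of them carry? N3 carries a methyl group and the formal positive charge. C7 is a methylene end with the formal negative charge. C1 holds one hydrogen and the cyano group, and it is drawn with a double bond to N3. The alkyne is `Br[C:9]#[CH:6]`: C9 carries the bromine, C6 carries a hydrogen, and the two share a triple bond.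

Now, what has to happen? Two new bonds appear: C1-C6 forms, and C7-C9 forms. You can see what each one joins. C1-C6 joins the carbon with the cyano group to the alkyne carbon with the hydrogen. C7-C9 joins the methylene carbon to the alkyne carbon with the bromine.

And what breaks? Nothing does, as drawn: every pair of atoms linked in the reactants is still linked in the product. What changes is the order of some links. C6-C9 drops to a double bond. The carbon-nitrogen double bond of the ylide is drawn as a single bond in the product, and both formal charges are gone.

Walk round the product, `C[N:3]1[CH2:7][C:9](Br)=[CH:6][C@@H:1]1C#N`. It holds a ring of five atoms: N3, C7, C9, C6 and C1. N3 keeps its methyl group. C7 keeps its two hydrogens and stands between N3 and C9. C9 keeps the bromine and has its double bond to C6, which keeps its hydrogen. C1 closes the ring back to N3, with its hydrogen and its cyano group, and it is drawn as a stereocentre of one configuration. What stands next to what? C6 lies between the carbon with the bromine and the carbon with the cyano group, and N3 lies between C1 and C7.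

Energies are electronic, at B3LYP-D3(BJ)/def2-SVP in the gas phase, counted from the complex of the two partners; how far a bond has come means the share made of its change in Wiberg bond order between the path's two ends. 5.2 kcal/mol up to the saddle point, -72.9 kcal/mol from end to end of the path. The saddle point has C1-C6 at 2.57 Å (bond order 0.17) and C7-C9 at 2.43 Å (bond order 0.21). 19%: so far, on the mean, the two forming bonds have come at the saddle point; over 123 steps of the class, computed alike, the median is 21%, and the middle eight tenths run from 15% to 23%: this step lies inside that span. Halved at the median of their reaction energies, -67.2 kcal/mol, these steps show a median of 19% at the saddle points of the more downhill half and of 22% in the other half: in this class the bonds have come less far at the saddle points of the more downhill steps; this step is of the more downhill half. Three classes, computed alike and ordered by their median reaction energies, each with that median and, behind it, the median of how far the bonds have come at its saddle points: this step's class, 123 steps: -67.2 kcal/mol, 21%; a hetero-Diels-Alder reaction of a heterodiene with an alkene, 165 steps: -29.0 kcal/mol, 35%; a Nazarov cyclisation, 34 steps: -2.8 kcal/mol, 45%.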